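The step is `[H]/[N:6]=[CH:3]\C.O[C:5](O)=[O:4]>>C[C@@H:3]1[NH:6][O:4][C:5]1(O)O`. C3 carries a methyl group and a hydrogen and is drawn with a double bond to N6, which bears one hydrogen. C5 carries two hydroxyl groups and is drawn with a double bond to O4. To fix the names, partner A is `[H]/[N:6]=[CH:3]\C`, which bears C3 and N6, and partner B is `[O:4]=[C:5](O)O`, which bears O4 and C5.

Which bonds have to change? C3-C5 forms and N6-O4 forms, so a ring of four atoms closes in the product `C[C@@H:3]1[NH:6][O:4][C:5]1(O)O`. C3-N6 drops to a single bond, and C5-O4 drops to a single bond.

Does one partner hand electrons to the other? The frontier orbitals are the place to look: the gap from the HOMO of partner A to the LUMO of partner B at B3LYP-D3(BJ)/def2-SVP, 8.0 eV, and the gap from the HOMO of partner B to the LUMO of partner A at B3LYP-D3(BJ)/def2-SVP, 8.1 eV, are about the same. For what follows, bond orders are Wiberg bond orders in the IAO basis and charges are IAO charges, at B3LYP-D3(BJ)/def2-SVP. At the saddle point partner A has given up 0.08 e of charge at the transition state.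

Where on the partners does the charge shift? The calculation puts a charge of 0.09 e on C3 at the reactant end of the path and a charge of -0.11 e on C3 at the transition state. Its neighbour shows a charge of -0.38 e on N6 at the reactant end of the path and a charge of -0.22 e on N6 at the transition state.

How close have the reacting atoms come at the transition state, where they form a ring of four atoms? The optimised structure has 1.83 Å for C3-C5 and 1.96 Å for N6-O4. The ring as finished has C3-C5 measuring 1.54 Å at the product end of the path and N6-O4 measuring 1.47 Å.

How much bonding is there across these two distances? In terms of bond order, the bond order of C3-C5 at the transition state, 0.51, and that of N6-O4, 0.47, are about the same. As for the two drawn double bonds, the computed structure shows a C3-N6 bond order of 1.25 at the transition state and a C5-O4 bond order of 1.13.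

Does the ring close in one go? According to the computed path, the path has a single stage.

Where between the two ends does the transition state lie? Counted over the new bonds, the two forming bonds have made 52% of their change in bond order on average at the transition state. By that count, the saddle point is central.

How high is the climb? For the convention, energies are given in electronic energy at ωB97M-V/def2-TZVP//B3LYP-D3(BJ)/def2-SVP in the gas phase, unless something else is named, and a barrier is counted from the separated molecules. The closure of the ring comes with a barrier of 91.1 kcal/mol in electronic energy above the separated molecules at ωB97M-V/def2-TZVP//B3LYP-D3(BJ)/def2-SVP in the gas phase.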